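In `CC[C@H:6]([CH:9]=[CH2:2])[O:5][C:8](N(C)C)=[CH2:1]>>CC/[CH:6]=[CH:9]/[CH2:2][CH2:1][C:8](N(C)C)=[O:5]`, the bond C1-C2 has to be made and the bond O5-C6 has to be broken. The step drawn here, read from left to right, is a Claisen-type [3,3]-sigmatropic rearrangement of an allyl vinyl or allyl aryl ether, sulfide or amine. The reactant is an open-chain ether in which O5 links two carbon atoms. One neighbour of O5 is C8, which carries a dimethylamino group through its nitrogen and a double bond to the terminal methylene carbon C1. The other neighbour of O5 is C6, a stereocentre with a defined configuration as drawn, which carries one hydrogen, an ethyl group and a vinyl group made up of C9 and the terminal methylene carbon C2. Read along the chain, the reacting atoms run C1, C8, O5, C6, C9, C2, so the two terminal carbons C1 and C2 are the ends that meet. The reactant holds no ring as drawn. At the saddle point the reacting atoms form a ring of six atoms, a boat. Beside the new bond C1-C2 and the loss of O5-C6, four further bonds change as drawn: C8-O5 rises to a double bond, C6-C9 rises to a double bond, C1-C8 drops to a single bond and C9-C2 drops to a single bond. No bond to the dimethylamino group or the ethyl group is made or broken. The product is an open-chain amide: C8 now bears O5 as a carbonyl oxygen, C1 and C2 are adjacent methylene carbons, and the new double bond between C6 and C9 is drawn trans, with C6 no longer a stereocentre. The geometries come from B3LYP-D3(BJ)/def2-SVP; the barriers, electronic energies in the gas phase, count from the reactant at its lowest located minimum. -0.9 kcal/mol: by so much this step's barrier moves from M06-2X/def2-TZVP, 27.8 kcal/mol, to ωB97M-V/def2-TZVP, 26.9 kcal/mol. Among the 2,091 steps of its class computed alike the median move is -1.1 kcal/mol; between -1.6 kcal/mol and -0.2 kcal/mol lie eight of ten: this step lies inside that span. The barrier at M06-2X/def2-TZVP with the class's median added came within 0.9 kcal/mol of the barrier at ωB97M-V/def2-TZVP in eight of ten or more of these steps: allow for as much on a next step of the class. Held against this step: the sum, 26.7 kcal/mol, lies 0.2 kcal/mol from the barrier at ωB97M-V/def2-TZVP, 26.9 kcal/mol: inside the allowance.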